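`N#CC[C:5](CC#N)=[C:9]=O.CO[C:8]#[CH:6]>>CO[C:8]1=[CH:6][C:5](CC#N)(CC#N)[C:9]1=O`

`N#CC[C:5](CC#N)=[C:9]=O.FC(F)(F)[C:8]#[CH:6]>>N#CC[C:5]1(CC#N)[C:9](=O)[C:8](C(F)(F)F)=[CH:6]1`

Read from left to right, both reactions drawn here are of one class: each is a [2+2] cycloaddition of a ketene with an alkyne to a cyclobutenone.

A single group separates the two drawings: the alkyne of the methoxy member carries a methoxy group on C8, and the alkyne of the trifluoromethyl member carries a trifluoromethyl group on that atom. The methoxy group is attached to C8 through its oxygen, the trifluoromethyl group through its carbon, which bears three fluorines. In both members the alkyne is terminal, with hydrogen on C6 and a triple bond C8-C6. The ketene is the same molecule in both reactions. Its C5 is joined to C9 by a double bond, C9 is joined to oxygen by a double bond, and C5 bears two cyanomethyl arms, each a methylene group ending in a cyano group. Two bonds form in both reactions: C5-C6 and C9-C8. The second of these has the varied group on its alkyne end, so the group stands directly on an atom of a new bond. No connection between atoms is broken. C5-C9, double in the ketene, is single in the product, and C8-C6, triple in the alkyne, is double in the product. Each product is a cyclobutenone, with the four ring atoms C5, C6, C8 and C9. C9 is the ring carbonyl carbon, C5 keeps both cyanomethyl arms, C6 keeps its hydrogen, and C8 keeps the varied group, next to the carbonyl carbon.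

The numbers compared are electronic energies at B3LYP-D3(BJ)/def2-SVP; at 1.0 kcal/mol or less a gap counts as too close to call; one set of geometries, from the gas phase, serves both media; either member's barrier starts from the separated molecules.

The barriers in the gas phase are 15.1 kcal/mol for the methoxy member and 21.4 kcal/mol for the trifluoromethyl member; the methoxy member's is the lower by 6.3 kcal/mol.

In a conductor-like polarizable continuum model of toluene, the methoxy member has a barrier of 15.7 kcal/mol and the trifluoromethyl member one of 21.2 kcal/mol: the methoxy member has the lower barrier, by 5.5 kcal/mol.

The barriers move by +0.6 kcal/mol for the methoxy member and by -0.2 kcal/mol for the trifluoromethyl member between the gas phase and the conductor-like model of toluene; taken as the trifluoromethyl member's barrier less the methoxy member's, the gap is +6.3 kcal/mol in the gas phase and +5.5 kcal/mol in the conductor-like model of toluene, a move of 0.8 kcal/mol.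

Taking the counted pairs of the class together, 71 pairs of 65 reactions, a single barrier moves by a median of 0.8 kcal/mol, the gap of a pair by a median of 0.3 kcal/mol, signs left aside; eight of ten gaps stay within 0.8 kcal/mol; the order that is called in the gas phase, in 60 pairs, stands in the conductor-like model of toluene in 58, is turned round in none and is too close to call in 2; this pair is one of those counted.

With a further pair of the class in view, the estimate of the gap in the conductor-like model of toluene is the gap in the gas phase, to within 0.8 kcal/mol in eight cases of ten; a single barrier is another matter: its median move, 0.8 kcal/mol, is at least twice the gap's, 0.3 kcal/mol; none of these numbers says how accurate the continuum model is.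

Worked on this pair: a move of 0.8 kcal/mol, within the allowance of 0.8 kcal/mol; the order of the two holds, with the methoxy member the lower in the gas phase as in the conductor-like model of toluene.

How often such an estimate holds was counted on some computed cases of the class; for further cases it may hold less often.

With the geometries unchanged, a better level, ωB97M-V/def2-TZVP, gives gas-phase barriers of 22.1 kcal/mol for the methoxy member and 29.8 kcal/mol for the trifluoromethyl member.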